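I begin with what the forecaster could see: the drawn structures, the bonds that change, the level and the medium. It could see no number of the calculation. So I write the step down and read it.

Here is the step: `C[C:6](c1cccc(F)c1)=[CH2:3].C[C:4](=[O:1])[O:8][OH:5]>>C[C@:6]1(c2cccc(F)c2)[CH2:3][O:5]1.C[C:4]([OH:1])=[O:8]`. The step drawn here, read from left to right, is an epoxidation of an alkene by a peracid (the Prilezhaev reaction). Partner A is `[CH2:3]=[C:6](C)c1cccc(F)c1`, which bears C3 and C6, and partner B is `C[C:4](=[O:1])[O:8][OH:5]`, which bears O1, C4, O5, H5 and O8.

I read partner A. C6 carries a methyl group and a benzene ring with fluorine in the meta position, and C3 is a bare methylene end. I read partner B. O5 is bonded to O8 and to H5, and C4 carries O1 as a carbonyl oxygen.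

Now the bonds. C3-O5 and C6-O5 form. O5-O8 breaks. O5-H5 breaks and H5-O1 forms. C3-C6 drops to a single bond, C4-O1 drops to a single bond and O8-C4 rises to a double bond. The drawn product of partner A carries a three-membered ring. I count three bonds formed and two broken.

Now I retell the forecaster's thinking. The forecaster reasoned that the methyl and aryl groups would make the alkene reactive enough. It reasoned that the meta fluorine would lower that reactivity slightly. The forecaster guessed one figure for the barrier from this. The forecaster expected an uneven transition state. It reasoned that O5 would draw closer to the less substituted C3. It thought that the bond to C6 would stay longer because that carbon could better carry positive charge. The forecaster guessed a length for each of these two bonds. It expected the oxygen-oxygen bond to be partly stretched and the carbon-oxygen bonds to be still long. The forecaster concluded that the transition state would be early.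

I turn to the saddle point. The calculation finds a single imaginary frequency of 443i cm-1. The path has a single stage.

I go to the methylene end. The optimised structure has C3-O5 measuring 1.94 Å at the transition state. The forecast of 2.02 Å for C3-O5 is 0.08 Å longer than the calculated value and counts as a hit.

Now the carbon that bears the ring. Here the structure has C6-O5 measuring 2.34 Å. The forecast of 2.30 Å for C6-O5 is 0.04 Å shorter than the calculated value and counts as a hit.

I look on to the product. That end of the path has C3-O5 measuring 1.43 Å at the product end of the path and C6-O5 measuring 1.45 Å.

Then the peroxide link. Its path runs from O5-O8 measuring 1.43 Å at the reactant end of the path to O5-O8 measuring 1.83 Å at the transition state.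

The hydrogen is next. H5-O1 at the transition state, 1.64 Å, is longer than O5-H5, 1.01 Å.

I want a measure of progress now. By bond order is meant the Wiberg bond order in the IAO basis, by charge the IAO charge, at B3LYP-D3(BJ)/def2-SVP. The bond order of C3-O5 at the transition state, 0.39, is larger than that of C6-O5, 0.18. The bond order of O5-H5 at the transition state, 0.72, is larger than that of O5-O8, 0.51.

How far has each bond come? C3-O5 stands at 42% of its change in bond order at the transition state, and C6-O5 stands at 20% of its change in bond order. For the peroxide link, O5-O8 stands at 48% of its change in bond order. And the hydrogen? At the transition state, H5-O1 and O5-H5 are about equally far along. On average the several forming and breaking bonds stand at 26% of their change in bond order at the transition state. The blind forecast that the transition state would be early holds: the transition state is early.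

Which way does charge run? Partner A has given up 0.33 e of charge at the transition state, and partner B has taken up 0.33 e of charge at the transition state. The orbitals come with this. The gap from the HOMO of partner B to the LUMO of partner A at B3LYP-D3(BJ)/def2-SVP, 6.6 eV, is larger than the gap from the HOMO of partner A to the LUMO of partner B at B3LYP-D3(BJ)/def2-SVP, 6.0 eV.

Energies come last. The level is ωB97X-D/def2-TZVP//B3LYP-D3(BJ)/def2-SVP in the gas phase and the energies are given in electronic energy, unless something else is named; a barrier is counted from the separated molecules. For the whole step the calculation has a reaction energy of -51.3 kcal/mol in electronic energy between the separate, relaxed molecules of the two sides at ωB97X-D/def2-TZVP//B3LYP-D3(BJ)/def2-SVP in the gas phase.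

What does it cost to bend the partners into their saddle-point shapes? The 2.0 kcal/mol of electronic energy to distort partner A, the 25.9 kcal/mol of electronic energy to distort partner B and the electronic interaction energy of -17.3 kcal/mol between them add up to the barrier of 10.6 kcal/mol in electronic energy above the separated molecules at B3LYP-D3(BJ)/def2-SVP in the gas phase.

One figure remains. The climb comes out as a barrier in electronic energy above the separated molecules at ωB97X-D/def2-TZVP//B3LYP-D3(BJ)/def2-SVP in the gas phase that comes to 22.4 kcal/mol. The blind forecast of 15.0 kcal/mol for the barrier in electronic energy above the separated molecules at ωB97X-D/def2-TZVP//B3LYP-D3(BJ)/def2-SVP in the gas phase lies 7.4 kcal/mol under the calculated value.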